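A: Here is the structure. `O[C@@H]1C[CH2:6][N:3]([C:7]([N:2]2CC(O[C@@H](c3ccc(Cl)cc3)c3cccnc3Cl)[CH2:5]2)=[O:4])[CH2:1]1`

B: Begin at the far end, where a chlorophenyl ring and a chloropyridine ring share one carbon. An ether oxygen on that carbon leads into the four-membered ring that holds C5 and N2. N2 bonds to C7, which carries O4 as its carbonyl oxygen. C7 then bonds to N3, in the five-membered ring with C1 and C6, and a hydroxyl sits on the ring carbon next to C1.

A: The moving part is C7-N3. No bond forms or breaks: this is a rotation around the bond from carbon to nitrogen of a urea.

B: One calculation supplies every number here. The energies and geometries stem from OrbMol v2 (a neural network potential).

A: The forecast came first. The forecaster, given only the drawing and the motion, reasoned that a urea splits its carbonyl's demand for donation between two nitrogens, leaving each bond easier to turn than an amide bond. Yet N2 sat in a strained four-membered ring and seemed a poorer donor, which left N3 as the main donor and pushed its barrier up a little. The compact ring also eased the ground-state crowding, leaving little strain available to help the rotation. At the transition state, N3 was pictured going pyramidal with its lone pair leaving the carbonyl, while N2 donated harder and C7-N3 stretched. The two ends seemed to differ only in which ring methylene faced O4. The turn brought the hydroxyl nearer O4, and a weak, poorly aligned attraction there was taken to put the end state a touch below the start.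

B: Barriers start from the first minimum, as gas-phase electronic energy.

A: The search arrived at a saddle point 7.4 kcal/mol above the start.

B: The path was followed from one initial conformer.

A: For the barrier the guess stood at 11.0 kcal/mol, 3.6 kcal/mol too high.

B: The step ends 1.5 kcal/mol below its start, which leaves 8.9 kcal/mol for the reverse step.

A: On end minus start the forecaster gave -0.3 kcal/mol, which is 1.2 kcal/mol too high.

B: C6 and C1 trade places: C6 is on the side of O4 at the outset, C1 at the finish.

A: The dihedral angle O4-C7-N3-C6 goes from about -5° at the outset to 58° at the top and to about 155° at the finish. The torsion angle O4-C7-N3-C1 runs from about -150° at the outset to -58° at the top and to about 5° at the finish.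

B: At the top both groups on N3 lean toward O4, one on each face of the carbonyl plane.

A: C7-N3 runs from 1.38 Å through 1.44 Å at the top to 1.37 Å. On the axis at the saddle point the forecaster offered 1.45 Å, which is 0.01 Å too long.

B: The total of the bond angles around N3 goes from 351° at the outset to about 330° at the top and to 354° at the finish. C7-O4 is 1.22 Å at all three points.

A: Meanwhile, C7-N2 moves from 1.38 Å at the outset to 1.35 Å at the top and to 1.39 Å at the finish. The departure from flat about C7-N2 stays at about 15° throughout.

B: A note on the method. The potential aims to copy ωB97M-V/def2-TZVPD.

A: And one limit remains. Only one of the two paths over the top was calculated.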